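I start at the reactant end, with every bond still as drawn. The molecule is `O=[CH:6][O:7][NH:5][NH2:1]`. I read the chain. A formyl carbon, C6, carries its carbonyl oxygen and one hydrogen. C6 is bonded to O7. O7 is bonded to N5. N5 is bonded to N1. N1 is the terminal amino nitrogen, and H1 is one of its hydrogens.

Now the products. One is `O=[CH2:6]`, formaldehyde. The other is `[H]/[N:1]=[NH+:5]\[O-:7]`. I compare atom by atom. C6 ends up with the former H1 on it, so C6-H1 forms. N1 no longer holds that hydrogen, so N1-H1 breaks. C6 is no longer tied to O7, so C6-O7 breaks. In the second fragment N5-N1 rises to a double bond. N5 carries a formal positive charge there and O7 a formal negative one.

I trace the reacting atoms: C6, O7, N5, N1, H1, and back to C6. At the transition state the reacting atoms form a ring of five atoms. The hydrogen crosses from one end of the chain to the other while the chain is cut at C6.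

My questions. Where on the path does the transition state lie? How high is it? Where do the three bonds stand at chosen points of the path? Does the path run through in one go?

I fix my terms. In all that comes, by bond order is meant the Wiberg bond order in the IAO basis, by charge the IAO charge. For the energies, what follows is electronic energy at B3LYP-D3(BJ)/def2-SVP in the gas phase wherever nothing else is named, with each barrier counted from the minimum at the reactant end of the path.

I pick a point in the middle region and look at the carbon-oxygen link and at where H1 sits between N1 and C6. In the calculation, 49% into the stretch of the path in which the bonds change, the electronic energy at B3LYP-D3(BJ)/def2-SVP in the gas phase stands at 54.8 kcal/mol above the minimum at the reactant end of the path; C6-H1 is 1.67 Å long (bond order 0.17), N1-H1 is 1.09 Å long (0.76), C6-O7 is 1.90 Å long (0.56). At this place on the path, C6-O7 reaches half of its change at 49% of the stretch of the path in which the bonds change.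

Next I follow the hydrogen. I want to know where its two bonds pass their midpoints. For the new bond, C6-H1 reaches half of its change at 60% of that stretch. For the old one, N1-H1 reaches half of its change at 61% of that stretch.

Now the top of the path. Computed, the transition state comes at 61% of that stretch. As to its character, judged by how far the bond changes have come, the transition state is central. I look at all three bonds at that spot: 61% into the stretch of the path in which the bonds change, the electronic energy at B3LYP-D3(BJ)/def2-SVP in the gas phase stands at 63.2 kcal/mol above the minimum at the reactant end of the path; C6-H1 is 1.37 Å long (bond order 0.48), N1-H1 is 1.36 Å long (0.44), C6-O7 is 1.94 Å long (0.40).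

The height, then. The path's own top stands as a 63.2 kcal/mol barrier in electronic energy above the minimum at the reactant end of the path at B3LYP-D3(BJ)/def2-SVP in the gas phase. A second treatment on the same geometry yields a 70.8 kcal/mol barrier in electronic energy above the minimum at the reactant end of the path at ωB97M-V/def2-TZVP//B3LYP-D3(BJ)/def2-SVP in the gas phase.

Is there any stop along the way? On the overall form, the path runs in one stage.

What remains is the product end. I look at whether H1 has settled on C6, how distant it is from N1, and how wide the gap between C6 and O7 has become. The optimised path has this: 96% into the stretch of the path in which the bonds change, the electronic energy at B3LYP-D3(BJ)/def2-SVP in the gas phase stands at 41.5 kcal/mol above the minimum at the reactant end of the path; C6-H1 is 1.11 Å long (bond order 0.87), N1-H1 is 1.87 Å long (0.05), C6-O7 is 2.17 Å long (0.12).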